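The bonds to be made and broken are read from `C[O:2][C:1](C)(C)[CH2:4][NH:5]N>>C[O:2][CH2:4][C:1](C)(C)[NH:5]N`: C1-N5 forms, C4-O2 forms, C1-O2 breaks and C4-N5 breaks. In this step, as in every member of its class, a carbon-nitrogen bond forms, a carbon-oxygen bond forms, a carbon-nitrogen bond breaks and a carbon-oxygen bond breaks; the members are steps that start from one molecule, all from two public data sets and recomputed here. Of a structure only the changing bonds, and which of them have an atom in common, decide on membership; 10 non-hydrogen atoms is the largest member's size. The reactant is an open-chain molecule in which a methyl ether oxygen and a hydrazine unit are linked through two adjacent carbons. C1 is a quaternary carbon bearing O2, two methyl groups and C4, and it carries no hydrogen. O2 is the ether oxygen, with a methyl group as its other neighbour. C4 is a methylene carbon with two hydrogens, placed between C1 and N5. N5 carries one hydrogen and is bonded to a terminal amino nitrogen, which stands outside the set of reacting atoms. The step exchanges O2 and N5 between the two carbons. At the saddle point C1, C4, O2 and N5 form a ring of four atoms. New in the product are the bonds C1-N5 and C4-O2: C1 now bears N5 along with its two methyl groups and C4, and C4 bears O2 along with its two hydrogens and C1. Geometries from B3LYP-D3(BJ)/def2-SVP; on them electronic energies in the gas phase, barriers from the minimum at the reactant end of the path. This step's barrier is 79.5 kcal/mol at B3LYP-D3(BJ)/def2-SVP and 79.7 kcal/mol at ωB97M-V/def2-TZVP: it moves by +0.2 kcal/mol. The class's own record, 107 steps computed alike: a median move of +1.4 kcal/mol, eight of ten from -1.9 kcal/mol to +6.9 kcal/mol: this step lies inside that span. A median move of +1.4 kcal/mol is less than the scatter around it: the allowance counts for more than the median; for a next step computed alike expect the barrier at ωB97M-V/def2-TZVP within 5.5 kcal/mol of its barrier at B3LYP-D3(BJ)/def2-SVP plus the class's median: of the steps counted, eight of ten or more bear that out. Left as it stands, this step's 79.5 kcal/mol at B3LYP-D3(BJ)/def2-SVP lies 0.2 kcal/mol from its barrier at ωB97M-V/def2-TZVP; the sum with the median, 80.9 kcal/mol, is 1.2 kcal/mol off, within the allowance; here the barrier at B3LYP-D3(BJ)/def2-SVP taken as it is lies nearer than the sum. This step is one of the 107 steps counted.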